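I begin with the drawing: `[O:10]=[CH:9]c1c(COCc2ccccc2)cc(c(O)c1O)C(C)C.O=[C:11]([OH:3])[C@H]1[N:2](CCC1)/[CH:1]=[CH:6]/C>>c1ccccc1COCc1c(c(O)c(c(C(C)C)c1)O)[C@H:9]([OH:10])[C@H:6](C)/[CH:1]=[N+:2]1\CCC[C@H]1[C:11]([O-:3])=O`. C9 is the aldehyde carbon. It sits on the ring, between a ring carbon with the benzyloxymethyl group and a ring carbon with a hydroxyl group. In the propanal proline enamine, C6 carries a methyl group and is double-bonded to C1. C1 sits on N2, the ring nitrogen. The ring carbon next to N2 carries the carboxylic acid, with C11, O3 and the acid hydrogen H3.

Now I commit to the bonds. C9-C6 forms. O10-H3 forms. H3-O3 breaks. C1-C6 becomes a single bond. N2-C1 rises to a double bond. C9-O10 becomes a single bond. In the product N2 carries a positive charge and O3 a negative one.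

The change drawn is an addition of a proline enamine to an aldehyde.

What would one expect from these structures? The forecaster reasoned that a free alkoxide next to an iminium would be very costly. The acid proton should therefore move in the same concerted event, through a compact cyclic arrangement. The forecaster expected the forming carbon-carbon bond to be fairly long at the transition state. It reasoned that the enamine is a strong donor and that the acid polarizes the aldehyde. The forecaster expected the proton to be roughly shared between O3 and O10, and it thought the proton should sit nearer to O10 than in a simple contact. For the barrier, the forecaster reasoned that this aldehyde is less electrophilic than simple ones, since it is conjugated with a ring bearing two hydroxyl groups. The forecaster judged that the charge-separated product would get poor stabilization. These points should push the barrier above that of simple aldehydes.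

So I go to the transition state. The computed structure has lengths of 1.96 Å for C9-C6 and 1.47 Å for O10-H3 and 1.04 Å for H3-O3 in the transition state. On the forming carbon-carbon bond: the guess of 2.02 Å for C9-C6 is 0.06 Å longer than the calculated value. The guess of 1.30 Å for O10-H3 is 0.17 Å shorter than the calculated value.

How far has each bond changed? GFN2-xTB supplied the Wiberg bond orders. I read C9-C6 with a bond order of 0.44 in the transition state, O10-H3 with a bond order of 0.17 and H3-O3 with a bond order of 0.67. Around them I read C1-C6 with a bond order of 1.35 and N2-C1 with a bond order of 1.41. At the two oxygen ends I read C9-O10 with a bond order of 1.34 and O3-C11 with a bond order of 1.25.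

Now the height.

The neural network potential OrbMol v2 supplied the energies and structures. The zero is the two partners' complex, in gas-phase free energy (low modes treated after Grimme, 1 atm and 298 K), save where noted. The calculation returns a 16.2 kcal/mol barrier. The blind guess of 15.0 kcal/mol for the barrier lies 1.2 kcal/mol under the calculated value. For the product side I note a 6.9 kcal/mol reaction energy, between the two end minima. The path began from a single initial conformer. The potential stands in for ωB97M-V in def2-TZVPD. The energy of the saddle point was lowered by three tenths of a kcal/mol, to match DFT on steps of this kind.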